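Two bonds have to be made and one broken in `F[C:3][Cl:2].COc1ccccc1[SiH3:9]>>COc1ccccc1[SiH2:9][C@H:3](F)[Cl:2]`: C3-Si9 and C3-H9 are new on the product side, and Si9-H9 is gone.

The step drawn here, read from left to right, is an insertion of a singlet carbene into the Si-H bond of a hydrosilane.

What are the two molecules on the left? One is chlorofluorocarbene, a single carbon, C3, that carries two halogens. The other is ortho-methoxyphenylsilane, a benzene ring with a methoxy group on one ring carbon and the silyl group on the neighbouring ring carbon. Its silicon, Si9, holds three hydrogens, and H9 is one of them.

What stands on the right? There is one molecule, a silane that bears a chlorofluoromethyl group on Si9 and keeps its aryl group: (chlorofluoromethyl)(ortho-methoxyphenyl)silane.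

Which atoms take part in the bonds that change? C3 is the end of both new bonds. Si9 and H9 each stand in the lost bond and in one new bond.

What does the drawing show at C3 on the product side? This carbon has four different partners: H9, Si9, a fluorine and a chlorine. It is a stereocentre, and the drawing gives it one definite configuration, a single enantiomer of the product.

The class is one in which two molecules become one; both reaction energies are differences between the separate, relaxed molecules of the two sides, product side less reactant side; geometries, harmonic frequencies and energies are all computed at B3LYP-D3(BJ)/def2-SVP in the gas phase; ideal gases, 1 atm for each species, 298.15 K: so the free energies are defined; the entropy term is the step's change of entropy times minus the temperature, and entropy that is lost gives that term a plus sign. This step has an electronic reaction energy of -72.5 kcal/mol; in free energy it stands at -55.9 kcal/mol: a correction of +16.6 kcal/mol. The entropy term alone comes to +12.2 kcal/mol: the product is one molecule where two moved and turned freely, and that motion is now vibration; the rest of the correction, +4.4 kcal/mol, is zero-point energy and thermal enthalpy.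

Taking every class together, over 30,148 computed steps in which two molecules become one, none larger than 28 non-hydrogen atoms, the median of the corrections is +18.1 kcal/mol and four in five fall between +16.0 kcal/mol and +19.8 kcal/mol; for a step whose class is not counted, that gives the rule by the count of molecules: electronic reaction energy plus 18.1 kcal/mol, margin 2.1 kcal/mol. That count is mostly of cycloadditions, though, and a whole class of any kind can lie outside its margin, often at about 15 kcal/mol. Among 41 counted steps of this class the median correction is +16.6 kcal/mol; +15.4 kcal/mol to +18.3 kcal/mol holds four in five; the step told here stands inside that range. The reaction energy in free energy of a further step of this class is estimated as its electronic reaction energy plus 16.6 kcal/mol, the margin being 1.7 kcal/mol (how far that range reaches from its median: at least four in five of the counted steps stay within that margin); a margin here is on the correction alone, not on the reaction energy's own accuracy.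

Worked on this step, the rule by the count of molecules gives -54.4 kcal/mol; the calculation has -55.9 kcal/mol; the two lie 1.5 kcal/mol apart, inside the count's margin of 2.1 kcal/mol. The class's rule on this step: -72.5 kcal/mol plus 16.6 kcal/mol gives -55.9 kcal/mol, which is the computed value to the tenth; of the two the class's rule lands nearer.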